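This case begins with what a forecaster could see before any calculation: the structures, the bonds that change, the level and the medium. Every computed number stayed hidden from it. The drawn reaction is `C[N:3]=[N+:6]=[N-:8].CN(C)/[CH:1]=[CH:9]/C#N>>CN(C)[C@H:1]1[N:8]=[N:6][N:3](C)[C@@H:9]1C#N`. As drawn, from left to right, this step is a 1,3-dipolar cycloaddition of an azide to an alkene. Partner A is `C[N:3]=[N+:6]=[N-:8]`, which bears N3, N6 and N8, and partner B is `CN(C)/[CH:1]=[CH:9]/C#N`, which bears C1 and C9.

The structures can be read directly. N3 carries the methyl group, N6 sits in the middle of the azide chain, and N8 is its free end. C1 bears the dimethylamino group and C9 bears the cyano group. Two bonds form, N3-C9 and N8-C1, so a ring closes. The product holds a five-membered ring of C1, N8, N6, N3 and C9. In that ring N3-N6 drops to a single bond, and so does C9-C1.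

The forecaster mistook N3 for the more electrophilic end of the azide, which is in fact the free end, N8. It reasoned that the amino lone pair would push density through the double bond and make C9 nucleophilic. The forecaster concluded that N3-C9 should be the short contact at the transition state and that N8-C1 should stay clearly longer. The forecaster pictured an uneven, charge-separated structure. It judged the transition state to be early because only one bond would be well developed. On the energy, the forecaster assumed that the polarized alkene would offset the conjugation lost between the amino and cyano groups. It thought that the methyl group on the azide would add little activation. The forecaster guessed a figure for the climb from the complex of the two partners.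

The calculation now takes over, starting from the saddle point. That structure has a single imaginary frequency of 452i cm-1, and the path runs in one stage. How long are the two new contacts there? On the side of the methyl-bearing nitrogen, the optimised structure has N3-C9 at 2.03 Å at the transition state. The forecast of 2.05 Å for N3-C9 proved 0.02 Å too long, which counts as a hit. The contact at the other end of the azide comes out as N8-C1 at 2.11 Å. The forecast of 2.55 Å for N8-C1 proved 0.44 Å too long. For comparison, the closed ring has N3-C9 at 1.46 Å at the product end of the path and N8-C1 at 1.50 Å.

Distances are one measure of the saddle point, and a second one comes next. The charges are IAO charges and the bond orders are of Wiberg's kind, in the IAO basis, at B3LYP-D3(BJ)/def2-SVP. The two new contacts carry an N3-C9 bond order of 0.40 at the transition state and an N8-C1 bond order of 0.39. The bonds already present in the partners stand at an N3-N6 bond order of 1.38, an N6-N8 bond order of 2.04 and a C9-C1 bond order of 1.30. Where do the forming bonds stand on the way to the product? N3-C9 has made 42% of its change in bond order, and N8-C1 has made 41% of its change in bond order. On average the two forming bonds stand at 41% of their change in bond order. The blind forecast that the transition state would be early does not hold: this is a central transition state. At the transition state, N3-C9 and N8-C1 are about equally far along. The motion across the saddle point gives a further view of the same two contacts: N3-C9 makes up 54% of the stretching of the two forming bonds in the imaginary mode, and N8-C1 makes up 46% of the stretching of the two forming bonds in the imaginary mode.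

Charges can be read beside their starting values. The path opens with -0.28 e on N3 at the reactant end of the path and reaches -0.17 e on N3 at the transition state. Its partner atom in the new bond starts with -0.32 e on C9 at the reactant end of the path and reaches -0.18 e on C9 at the transition state.

The isolated molecules add their frontier orbitals. The calculation places the HOMO of partner A at -7.0 eV at B3LYP-D3(BJ)/def2-SVP and the LUMO of partner A at -0.8 eV at B3LYP-D3(BJ)/def2-SVP. For the other molecule it places the HOMO of partner B at -5.9 eV at B3LYP-D3(BJ)/def2-SVP and the LUMO of partner B at -0.4 eV at B3LYP-D3(BJ)/def2-SVP. The gap from the HOMO of partner A to the LUMO of partner B at B3LYP-D3(BJ)/def2-SVP, 6.6 eV, is larger than the gap from the HOMO of partner B to the LUMO of partner A at B3LYP-D3(BJ)/def2-SVP, 5.1 eV.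

What remains is the height of the climb. Unless something else is named, barriers are counted from the complex of the two partners and given in electronic energy, in the gas phase, at ωB97M-V/def2-TZVP//B3LYP-D3(BJ)/def2-SVP. The whole step comes with a -13.5 kcal/mol reaction energy in electronic energy between the minima at the two ends of the path at ωB97M-V/def2-TZVP//B3LYP-D3(BJ)/def2-SVP in the gas phase. For the barrier itself, several methods can be set side by side: keeping the structures of the saddle point and of the minima on both sides as B3LYP-D3(BJ)/def2-SVP gave them, the barrier in electronic energy above the complex of the two partners in the gas phase is 28.5 kcal/mol at B3LYP-D3(BJ)/def2-SVP, 29.3 kcal/mol at M06-2X/6-31G(d), 31.5 kcal/mol at ωB97X-D/6-311+G(d,p), 34.1 kcal/mol at ωB97X-D/def2-TZVP and 31.2 kcal/mol at ωB97M-V/def2-TZVP. The blind forecast of 16.0 kcal/mol for the barrier in electronic energy above the complex of the two partners at ωB97M-V/def2-TZVP//B3LYP-D3(BJ)/def2-SVP in the gas phase proved 15.2 kcal/mol too low.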